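Question: in `CC(=O)c1cccc([C:8]2=[CH:7][C:3](=[O:6])[C:9](=[O:10])[O:1]2)c1>>CC(=O)c1cccc([C:8]([CH:7]=[C:3]=[O:6])=[O:1])c1.[C-:9]#[O+:10]`, which bonds between labelled atoms have to break, and what stands at those atoms in the reactant and in the products?

As drawn, from left to right, this step is a loss of carbon monoxide from a furan-2,3-dione to an alpha-oxoketene.

The bonds to break are O1-C9 and C9-C3, and the products hold no bond between atoms that are apart in the reactant. The reactant `CC(=O)c1cccc([C:8]2=[CH:7][C:3](=[O:6])[C:9](=[O:10])[O:1]2)c1` has a five-membered ring made of O1, C8, C7, C3 and C9, in which O1 links C8 to C9 and C3 links C7 to C9. C9 bears the carbonyl oxygen O10, and C3 bears the carbonyl oxygen O6. C8 bears a phenyl ring with an acetyl group in the meta position, and C7 bears one hydrogen. With both of its ring bonds broken, C9 leaves together with O10 as carbon monoxide, `[C-:9]#[O+:10]`. C9-O10 is a double bond in the reactant and a triple bond in that product, where C9 has a formal negative charge and O10 a formal positive charge. In the open-chain product `CC(=O)c1cccc([C:8](=[O:1])[CH:7]=[C:3]=[O:6])c1`, O1 is bonded to C8 alone: O1-C8 rises to a double bond, and C8 is a ketone carbon between the phenyl ring and C7. C7-C8 drops to a single bond. C3-C7 rises to a double bond, and C3 has double bonds to both C7 and O6.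

A barrier is counted from the reactant at its lowest located minimum; the geometries are those optimised in the gas phase, and a solvent model enters by single-point energies on them; the level is B3LYP-D3(BJ)/def2-SVP throughout, and the kind of energy is electronic. This step's barrier is 31.3 kcal/mol in a conductor-like polarizable continuum model of acetonitrile and 32.6 kcal/mol in the SMD (solvation model based on density) continuum model of acetonitrile; the shift with the change of model is +1.3 kcal/mol. In the class as counted, 368 steps, the median of the shifts is +1.2 kcal/mol, and +0.9 kcal/mol to +1.5 kcal/mol is the span of eight in ten; this step, itself counted, lies within that span. As for a further step of this class, the estimate of the barrier in the SMD model of acetonitrile is the value in the conductor-like model of acetonitrile plus 1.2 kcal/mol; the margin on that is 0.3 kcal/mol, the span's greatest distance from the median; such a margin leaves each model's own error aside. On the present step 31.3 kcal/mol plus 1.2 kcal/mol comes out at 32.5 kcal/mol, beside 32.6 kcal/mol computed in the SMD model of acetonitrile, a distance of 0.1 kcal/mol, inside the margin; without the 1.2 kcal/mol of the rule the gap is 1.3 kcal/mol.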